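The bonds to be made and broken carry the labels of `CC[S@@:6](=O)C(C)C.C[C:7](=[O:4])[O:2][OH:1]>>CC[S@@:6](=O)(C(C)C)=[O:1].C[C:7]([OH:4])=[O:2]`: S6-O1 and H1-O4 form, O1-H1 and O1-O2 break. As drawn, from left to right, this step is an oxidation of a sulfoxide to a sulfone by a peracid. The barrier is computed for the neutral sulfoxide and the neutral peracid in the gas phase, so it gives no rate, and this step alone does not show how a sulfoxide compares with its sulfide. The sulfoxide `CC[S@@:6](=O)C(C)C` has its sulfur, S6, bonded to an ethyl group, an isopropyl group and one oxygen, and S6 is drawn as a stereocentre. The peracid `C[C:7](=[O:4])[O:2][OH:1]` is peracetic acid: C7 bears a methyl group, a double bond to O4 and a single bond to O2, and from O2 the chain runs on through O1 to H1. O1 stands between O2 and H1, and S6 is the atom that takes it over: O1 loses both of these partners and is bonded to S6 alone. H1 stays within the atoms of the peracid and is handed to O4, the oxygen double-bonded to C7. O2-C7 rises to a double bond. C7-O4 drops to a single bond. The sulfone `CC[S:6](=O)(=[O:1])C(C)C` is new in that S6 now bears two oxygens beside its ethyl and isopropyl groups; the acetic acid `C[C:7](=[O:2])[OH:4]` has its new bond in H1-O4, with O2 as the carbonyl oxygen. In this class two molecules meet at the saddle point; its barriers here are measured from the separated molecules, at B3LYP-D3(BJ)/def2-SVP, on that level's own geometries and harmonic frequencies, each gas ideal at 1 atm, 298.15 K. The Gibbs free energy of activation is the electronic barrier plus the changes in zero-point energy and thermal enthalpy, plus the entropy term, which is minus the temperature times the change in entropy. A correction of +12.0 kcal/mol leads from this step's barrier of 3.2 kcal/mol in electronic energy to 15.2 kcal/mol in free energy. The entropy term alone comes to +11.8 kcal/mol: at the saddle point two molecules move as one unit, and free motion has turned into vibration. The class is counted over 53 steps: their median correction is +11.0 kcal/mol, and four in five of them fall between +10.4 kcal/mol and +11.7 kcal/mol; the step told here lies over that range. An estimate for a further step of the class: its electronic barrier and 11.0 kcal/mol on top, give or take 0.7 kcal/mol; at least four counted steps in five bear that out. Checked on this step itself: 14.2 kcal/mol from the rule, 15.2 kcal/mol from the calculation, a distance of 1.0 kcal/mol, outside the margin.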